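Notes for later. Start with the groups at the reacting atoms, read straight off the drawing: `c1coc([C:9](COC/[CH:8]=[CH:3]/[CH:7]=[CH2:4])=[CH2:5])c1>>c1coc([C@@:9]23COC[C@@H:8]2[CH:3]=[CH:7][CH2:4][CH2:5]3)c1`. As drawn, from left to right, this step is an intramolecular Diels-Alder reaction.

C9 is an alkene carbon with three things on it: the methylene end C5 through a double bond, a furan ring joined by the ring carbon next to the furan oxygen, and a methylene group that carries the ether oxygen. C5 bears two hydrogens and nothing else. On the far side of that ether oxygen a second methylene group leads to C8, which bears one hydrogen and is double-bonded to C3. C3 and C7 each bear one hydrogen and are joined by a single bond as drawn. C4 is a terminal methylene, double-bonded to C7. The reactant `[CH2:4]=[CH:7]/[CH:3]=[CH:8]/COC[C:9](=[CH2:5])c1ccco1` therefore holds a diene running C8, C3, C7, C4 and a separate alkene, C9 and C5, and the tether linking C8 to C9 is three atoms long: methylene, oxygen, methylene.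

Two bonds form: C4-C5 closes between the two methylene ends, and C8-C9 closes between the tethered carbons. C3-C8, C4-C7 and C5-C9 each drop to a single bond, and C7-C3 rises to a double bond. The furan ring takes part in none of these changes.

The product `[CH:7]1=[CH:3][C@H:8]2COC[C@@:9]2(c2ccco2)[CH2:5][CH2:4]1` has a new six-membered carbocycle with its one double bond at C7-C3, and a new five-membered ring holding the ether oxygen, which shares C8-C9 with the carbocycle. C9 now bears four carbon substituents, the furan ring among them, and C8 bears one hydrogen.

Both barriers are electronic energies in the gas phase, counted from the reactant at its lowest located minimum, on geometries from B3LYP-D3(BJ)/def2-SVP. +5.7 kcal/mol: by so much this step's barrier moves from B3LYP-D3(BJ)/def2-SVP, 19.9 kcal/mol, to ωB97M-V/def2-TZVP, 25.6 kcal/mol. The 329 steps of its class computed alike show +5.0 kcal/mol in the median for that change, eight of ten between +4.1 kcal/mol and +6.1 kcal/mol: this step lies inside that span. What to allow for on a next step of this class computed alike: 1.1 kcal/mol around the barrier at B3LYP-D3(BJ)/def2-SVP with the class's median added, as in eight of ten or more of these steps. Tried on this step: 24.9 kcal/mol expected, 25.6 kcal/mol found at ωB97M-V/def2-TZVP: off by 0.7 kcal/mol, inside the allowance.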